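`c1ccc(C[C:9](=[O:1])[CH2:5][SiH3:2])nc1`

What sits on the reacting atoms? Si2 carries three hydrogens and is bonded to C5, a methylene carbon. C5 is bonded to C9, and C9 holds O1 by a double bond. The other neighbour of C9 is a second methylene carbon, and that carbon links C9 to a pyridine ring, at the ring carbon next to the nitrogen. O1 stands three bonds away from Si2 as drawn. The reaction is `c1ccc(C[C:9](=[O:1])[CH2:5][SiH3:2])nc1>>c1ccc(C[C:9]([O:1][SiH3:2])=[CH2:5])nc1`. The step drawn here, read from left to right, is a 1,3-shift of a silyl group from carbon to oxygen. Two bonds are drawn to change at silicon: Si2-O1 forms and Si2-C5 breaks. In the drawn product, C5-C9 rises to a double bond and C9-O1 drops to a single bond.

What may be asked of this from the structures alone, and on whose word? The forecaster reasoned that silicon would expand its coordination. The forecaster pictured O1 bonding to Si2 while Si2-C5 was still largely intact. The forecaster concluded that Si2-O1 would change first and that Si2-C5 would follow. The forecaster argued that the carbonyl pi bond would have to be partly disrupted in a tight cyclic arrangement, and that this would cost energy at the top of the path. The transition state should sit roughly midway, and the path should run in a single stage.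

None of that is evidence yet, so on to the path. For the path itself, energies are given in electronic energy at B3LYP-D3(BJ)/def2-SVP in the gas phase and a barrier is counted from the minimum at the reactant end of the path, unless something else is named. Along it, the bond orders are of Wiberg's kind, in the IAO basis.

How far does Si2 stand from O1, and how far from C5? 24% of the way along the stretch of the path in which the bonds change, the electronic energy at B3LYP-D3(BJ)/def2-SVP in the gas phase lies 19.3 kcal/mol above the minimum at the reactant end of the path; Si2-O1 measures 2.20 Å (bond order 0.16), Si2-C5 measures 1.99 Å (0.80).

Where on this stretch does the top lie? The transition state comes at 58% of the stretch of the path in which the bonds change. And what is the state of the two bonds at silicon there? The blind forecast that the transition state would be central holds: at the transition state the two forming and breaking bonds stand, on average, at 54% of their change in bond order; under 40% counts as early and over 60% as late, so it is central; the per cent of the stretch measures something else, the place on the way.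

Do Si2-O1 and Si2-C5 change one after the other? Si2-O1 is half changed at 54% of the stretch of the path in which the bonds change, and Si2-C5 is half changed at 56% of that stretch. The blind forecast that Si2-O1 would change before Si2-C5 along the path stays open: the calculation does not settle it.

How many stages does the path have? The forecast that the path would run in one stage holds: along the path the bonds change in one stage.

How high is the top? The calculation finds a barrier that comes to 29.8 kcal/mol in electronic energy above the minimum at the reactant end of the path at ωB97M-V/def2-TZVP//B3LYP-D3(BJ)/def2-SVP in the gas phase. Next to it stands a barrier that comes to 33.7 kcal/mol in electronic energy above the minimum at the reactant end of the path at B3LYP-D3(BJ)/def2-SVP in the gas phase. The blind forecast of 28.0 kcal/mol for the barrier in electronic energy above the minimum at the reactant end of the path at B3LYP-D3(BJ)/def2-SVP in the gas phase lies 5.7 kcal/mol under the calculated value.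

Past the top, what still ties Si2 to C5, and what ties it to O1? 74% of the way along the stretch of the path in which the bonds change, the electronic energy at B3LYP-D3(BJ)/def2-SVP in the gas phase lies 28.3 kcal/mol above the minimum at the reactant end of the path; Si2-O1 measures 1.83 Å (bond order 0.61), Si2-C5 measures 2.41 Å (0.18). The point at 74% of that stretch is not the path's end: its energy stands 31.5 kcal/mol above the minimum at the product end of the path. The step has a reaction energy that comes to -3.2 kcal/mol in electronic energy between the minima at the two ends of the path at B3LYP-D3(BJ)/def2-SVP in the gas phase.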